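`F[C:8]F.O=C1CC[CH:3]=[C:4]1Br`

The question is which bonds have to be made and broken between C8, C3 and C4 in the step `F[C:8]F.O=C1CC[CH:3]=[C:4]1Br>>O=C1CC[C@@H:3]2[C:8](F)(F)[C@:4]12Br`. As drawn, from left to right, this step is an addition of a singlet carbene to an alkene (cyclopropanation). C8-C3 and C8-C4 are the two new bonds, and no drawn bond breaks. C3-C4 drops to a single bond. On the left stands difluorocarbene, whose carbon C8 carries two fluorine atoms and has no further bond. Its partner is a cyclic ketone with a ring of five atoms: the carbonyl carbon, two methylene groups, C3 and C4, with the double bond between C3 and C4. C3 bears one hydrogen and is joined to a methylene group. C4 bears the bromine and is joined to the carbonyl carbon. On the right stands one molecule, a bicyclic ketone. C3, C4 and C8 form a ring of three atoms in it, and this ring shares C3-C4 with the ring of five atoms. In the product, C4 is bonded to bromine, C3, C8 and the carbonyl carbon, and C3 to hydrogen, C4, C8 and a methylene group. Both C3 and C4 are drawn as stereocentres with a defined configuration. By reaction energy is meant the difference between the separate, relaxed molecules of the two sides; all energies are electronic energies in the gas phase; one set of geometries, optimised at B3LYP-D3(BJ)/def2-SVP, serves both levels. This step's reaction energy reads -43.6 kcal/mol at B3LYP/def2-SVP and -47.8 kcal/mol at B3LYP-D3(BJ)/def2-SVP, a shift of -4.2 kcal/mol. Over 134 counted steps of this class, the same change of level shifts the reaction energy by -4.2 kcal/mol in the median, by -7.1 kcal/mol to -3.4 kcal/mol in eight of ten; among those counted, this step lies inside that span. Given a further step of the class, the reaction energy at B3LYP-D3(BJ)/def2-SVP is estimated as the one at B3LYP/def2-SVP less 4.2 kcal/mol, usually to within 2.9 kcal/mol, that span's farthest reach from its median; the margin tells how well the one level can stand in for the other in this class, not how accurate either is. Worked on this step, -43.6 kcal/mol less 4.2 kcal/mol makes -47.8 kcal/mol: the value at B3LYP-D3(BJ)/def2-SVP, to the tenth.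

How often such an estimate holds was counted on some computed cases of the class; for further cases it may hold less often.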